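Notes to self on this step: `N#Cc1ccc([N:2]=[N+:7]=[N-:1])cc1.c1csc([C:9]#[CH:3])c1>>N#Cc1ccc(-[n:2]2[n:7][n:1][c:9](-c3cccs3)[cH:3]2)cc1`.

On first sight the forecaster reasoned that the work of bending both molecules into the cyclic geometry would dominate the barrier. It also thought that the substituents would change that barrier only moderately.

The step drawn here, read from left to right, is a 1,3-dipolar cycloaddition of an azide to an alkyne.

To keep the atoms straight: partner A is `N#Cc1ccc([N:2]=[N+:7]=[N-:1])cc1`, which bears N1, N2 and N7, and partner B is `[CH:3]#[C:9]c1cccs1`, which bears C3 and C9. In partner A the chain runs from the aryl ring through N2 to N7 and on to N1. N7 carries the formal positive charge and N1 the formal negative one. The aryl ring has a cyano group at the position opposite the chain. In partner B, C3 is the end of the alkyne and carries the hydrogen, and C9 is attached to the thiophene ring. Two bonds form, N2-C3 and N1-C9, and no bond is drawn as breaking. The product has a new five-membered ring with three nitrogens and two carbons. In that ring, N7 stands between N2 and N1, N2 keeps the aryl ring, C9 keeps the thiophene ring, and C3 keeps its hydrogen.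

Now the forecaster's route to a barrier. It reasoned that the cyano group would pull electron density out of the azide and lower its acceptor orbital. The thiophene ring should act as a mild donor and raise the donor orbital of the alkyne. That pairing should shrink the frontier gap relative to unsubstituted partners. The thienyl group should also stabilize partial charge developing at C9. The forecaster concluded that the barrier would sit somewhat below that of a generic aryl azide with an alkyne.

Then its route to the geometry. The forecaster argued that C3 would be the easier carbon to reach. It assumed that N2 would carry the most negative character at the end of the dipole. N2-C3 should therefore be the shorter forming bond at the transition state, with N1-C9 the longer one. Both forming bonds should still be long next to the finished single bonds. The distortion already required should keep the saddle point from being truly early. The forecaster concluded that the transition state would be central.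

Now the calculation, starting with the convention for energies: unless something else is named, barriers are counted from the separated molecules and given in electronic energy, in the gas phase, at ωB97M-V/def2-TZVP//B3LYP-D3(BJ)/def2-SVP. What do the frontier orbitals look like? Partner A has the HOMO of partner A at -6.9 eV at B3LYP-D3(BJ)/def2-SVP and the LUMO of partner A at -2.1 eV at B3LYP-D3(BJ)/def2-SVP. Partner B has the HOMO of partner B at -6.3 eV at B3LYP-D3(BJ)/def2-SVP and the LUMO of partner B at -1.3 eV at B3LYP-D3(BJ)/def2-SVP. The gap from the HOMO of partner A to the LUMO of partner B at B3LYP-D3(BJ)/def2-SVP, 5.6 eV, is larger than the gap from the HOMO of partner B to the LUMO of partner A at B3LYP-D3(BJ)/def2-SVP, 4.2 eV.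

What does the whole step release? Between the two sides of the arrow lies a reaction energy of -70.8 kcal/mol between the separate, relaxed molecules of the two sides, in electronic energy at ωB97M-V/def2-TZVP//B3LYP-D3(BJ)/def2-SVP in the gas phase.

And how high is the climb? The calculation arrives at a barrier that comes to 19.9 kcal/mol above the separated molecules, in electronic energy at ωB97M-V/def2-TZVP//B3LYP-D3(BJ)/def2-SVP in the gas phase. The blind forecast of 24.0 kcal/mol for the barrier in electronic energy above the separated molecules at ωB97M-V/def2-TZVP//B3LYP-D3(BJ)/def2-SVP in the gas phase proved 4.1 kcal/mol too high.

On to the saddle point itself, which has a single imaginary frequency of 377i cm-1. How far apart are the reacting atoms there? The optimised structure has an N2-C3 distance of 2.19 Å at the transition state. The forecast of 2.15 Å for N2-C3 proved 0.04 Å too short, which counts as a hit. On the other side of the ring it has an N1-C9 distance of 2.21 Å. The forecast of 2.30 Å for N1-C9 proved 0.09 Å too long, which counts as a hit. For scale, the finished ring has an N2-C3 distance of 1.37 Å at the product end of the path and an N1-C9 distance of 1.38 Å.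

Next, the electronic side of the same structure. Charges are IAO charges and bond orders are Wiberg bond orders in the IAO basis, at B3LYP-D3(BJ)/def2-SVP. The forming bonds come in with N2-C3 with a bond order of 0.27 at the transition state and N1-C9 with a bond order of 0.28. The bonds that the reacting atoms already had stand at N7-N1 with a bond order of 2.15 and C3-C9 with a bond order of 2.43. In the motion across the saddle, N2-C3 makes up 36% of the stretching of the two forming bonds in the imaginary mode, while N1-C9 makes up 64% of the stretching of the two forming bonds in the imaginary mode. The path has a single stage. At the transition state, N2-C3 and N1-C9 are about equally far along. On average the two forming bonds stand at 22% of their change in bond order at the transition state. The blind forecast that the transition state would be central does not hold: the saddle point is early.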